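Here is the reaction in front of me: `C=[C:8](C)[N:2](N)[CH:4]=[C:9](N)[NH2:3]>>C=[CH:8]C.[H]/[N:3]=[C:9](N)/[CH:4]=[N:2]/N`.

The forecaster mistook this for a retro-ene fragmentation at first sight, though it is a conjugate elimination of propene. I follow the step from the drawing, one atom at a time. N3 holds H3 and sits on C9. C9 also bears an amino group and is double-bonded to C4. C4 is bonded to N2. N2 bears an amino group and is bonded to C8. C8 is an alkene carbon with a methyl group and a methylene end. I walk the loop H3, N3, C9, C4, N2, C8 and count six atoms. I commit to that count.

Now the right side of the arrow. C8-H3 forms, N3-H3 breaks and N2-C8 breaks. C9-N3 rises to a double bond, N2-C4 rises to a double bond, and C9-C4 drops to a single bond. Two molecules leave: `C=[CH:8]C`, which now holds C8 and H3, and `[H]/N=C(N)/C=N/N`, which holds the rest.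

The forecaster pictured all these changes in one cyclic event. The forecaster reasoned that the electrons left by H3 would settle well in the forming C9-N3 double bond. It argued that the conjugated enamine system around N2 should leave the bond to C8 polarized and somewhat weakened, but it was mistaken about the weakening, since conjugation of N2 with the C8 alkene strengthens that bond. It thought C8 would be a poor hydrogen acceptor. It reasoned that breaking a carbon-nitrogen single bond would cost real energy, and that the amino groups would push against that cost. The forecaster concluded with one figure for the barrier.

The forecaster expected the hydrogen roughly midway between N3 and C8, a little closer to N3. It guessed one distance for each of the two bonds to H3. It expected N2-C8 to be partly stretched. The forecaster concluded that a shared hydrogen should mean a central transition state.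

I keep those lines in mind and go to the calculation. Energy comes first. What follows is electronic energy at ωB97M-V/def2-TZVP on geometries from B3LYP-D3(BJ)/def2-SVP in the gas phase wherever nothing else is named, with each barrier counted from the minimum at the reactant end of the path. I begin with the balance of the step, and the calculation has a reaction energy of 7.8 kcal/mol in electronic energy between the minima at the two ends of the path at ωB97M-V/def2-TZVP//B3LYP-D3(BJ)/def2-SVP in the gas phase. Now the climb itself. On the geometries optimised at B3LYP-D3(BJ)/def2-SVP, the saddle point's and those of the minima on both sides, the barrier in electronic energy above the minimum at the reactant end of the path in the gas phase comes to 54.7 kcal/mol at B3LYP-D3(BJ)/def2-SVP, 64.0 kcal/mol at M06-2X/def2-TZVP and 63.5 kcal/mol at ωB97M-V/def2-TZVP. The blind forecast of 40.0 kcal/mol for the barrier in electronic energy above the minimum at the reactant end of the path at ωB97M-V/def2-TZVP//B3LYP-D3(BJ)/def2-SVP in the gas phase came out 23.5 kcal/mol too low.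

Now the geometry, one bond at a time. H3 leaves from N3, so I begin there. The path opens with an N3-H3 distance of 1.02 Å at the reactant end of the path. Then comes an N3-H3 distance of 1.11 Å at the transition state. The forecast of 1.30 Å for N3-H3 came out 0.19 Å too long.

I cross to the carbon side of the hydrogen. I check the finished bond and find a C8-H3 distance of 1.10 Å at the product end of the path. Then comes a C8-H3 distance of 1.65 Å at the transition state. The forecast of 1.45 Å for C8-H3 came out 0.20 Å too short.

The third bond to read is the one between N2 and C8. The calculation takes it from an N2-C8 distance of 1.39 Å at the reactant end of the path to an N2-C8 distance of 2.22 Å at the transition state.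

Next I need a common measure for all three bonds. By bond order is meant the Wiberg bond order in the IAO basis, by charge the IAO charge, at B3LYP-D3(BJ)/def2-SVP. I look at the atom that receives the hydrogen. C8 opens with a charge of 0.10 e on C8 at the reactant end of the path and then carries a charge of -0.14 e on C8 at the transition state.

Now I ask how far each bond has come. N2-C8 stands at 69% of its change in bond order. N3-H3 stands at 26% of its change in bond order, and C8-H3 stands at 22% of its change in bond order. I set two of the bonds side by side: the bond order of N2-C8 at the transition state, 0.36, is smaller than that of N3-H3, 0.67. As for the sequence, along the path N2-C8 changes before C8-H3, and along the path N3-H3 and C8-H3 change together. The path has a single stage. The three forming and breaking bonds have made 39% of their change in bond order on average at the transition state. I add a synchronicity of 0.62 at the transition state to my notes. The blind forecast that the transition state would be central does not hold: this is an early transition state.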